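A: Take the step as drawn: `[N:6]1(CCC(CC1)n1cc(-c2noc([nH]2)=O)nn1)CC.C[CH2:9][Br:2]>>C1(CC[N+:6]([CH2:9]C)(CC1)CC)n1cc(-c2[nH]c(=O)on2)nn1.[Br-:2]`. N6 carries an ethyl group and two ring methylene groups, and the ring carbon opposite N6 bears a triazole, which in turn carries an oxadiazolone. N6 has three carbon neighbours and no hydrogen.

B: And on the other side, what surrounds C9?

A: C9 carries a methyl group, two hydrogens and Br2.

B: Which bonds have to change?

A: N6-C9 forms and C9-Br2 breaks. On the right of the arrow, N6 bears two ethyl groups and a positive formal charge, and bromide stands alone with a negative charge. As drawn, the step is a halide displacement at carbon by a tertiary amine.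

B: How long are the two bonds at the saddle point, and how straight is the line through N6, C9 and Br2?

A: The bromoethane has a C9-Br2 length of 1.96 Å at the start of the path. The saddle point shows lengths of 2.00 Å for N6-C9 and 2.55 Å for C9-Br2 in the transition state, with N6-C9-Br2 at 157° at the saddle point. The product has N6-C9 at 1.52 Å at the path's product end. For the bonding, GFN2-xTB supplied both the charges and the Wiberg bond orders.

B: What are the two bond orders at the saddle point?

A: The transition state has N6-C9 with a bond order of 0.34 in the transition structure beside C9-Br2 with a bond order of 0.52.

B: Which of the two partners gives charge, and which receives it?

A: In the calculation, the substrate has given up charge at the saddle point, and the bromoethane has taken up charge at the saddle point.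

B: How high is the barrier for this step?

A: For the energy, the measure is gas-phase electronic energy, from the complex of the two partners, unless said otherwise. A neural network potential named OrbMol v2 supplied both energies and geometries. For this step the calculation shows a barrier of 29.1 kcal/mol. One starting conformer underlies the barrier. The potential imitates ωB97M-V with def2-TZVPD.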